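`CC(C)O[C@H:1]1[CH:5]=[C:9](C(F)(F)F)[O:8]1`

The bond O8-C1 has to break in `CC(C)O[C@H:1]1[CH:5]=[C:9](C(F)(F)F)[O:8]1>>CC(C)O/[CH:1]=[CH:5]/[C:9](C(F)(F)F)=[O:8]`. C5-C1 rises to a double bond and O8-C9 rises to a double bond, while C9-C5 drops to a single bond. The reactant holds a ring of four atoms, and that ring is gone in the product. The isopropoxy group stands on C1 and the trifluoromethyl group on C9. In the open chain, C1, C5 and C9 lie in a row, and O8 is a carbonyl oxygen on C9. As drawn, from left to right, this step is a four-electron ring opening of a 2H-oxete.

How high is the saddle point that separates these two structures? From which point is that height counted, how far does the figure move with the method, and how far with the surroundings? Any answer needs a convention: unless something else is named, an energy here is an electronic energy at ωB97M-V/def2-TZVP on geometries from B3LYP-D3(BJ)/def2-SVP in the gas phase, and a barrier is counted from the reactant at its lowest located minimum. For this step the calculation finds a barrier of 9.4 kcal/mol in electronic energy above the reactant at its lowest located minimum at ωB97M-V/def2-TZVP//B3LYP-D3(BJ)/def2-SVP in the gas phase.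

The path that leaves the saddle point ends, on the reactant side, in a minimum, and this minimum is a starting point of its own. From there the step has a barrier of 9.4 kcal/mol in electronic energy above the minimum at the reactant end of the path at ωB97M-V/def2-TZVP//B3LYP-D3(BJ)/def2-SVP in the gas phase.

The method is the next thing to vary. Level after level on the same structures (the saddle point and the minima on both sides, from B3LYP-D3(BJ)/def2-SVP), the barrier in electronic energy above the reactant at its lowest located minimum in the gas phase reads 6.9 kcal/mol at B3LYP-D3(BJ)/def2-SVP, 12.7 kcal/mol at M06-2X/6-31G(d), 8.6 kcal/mol at PBE0-D3(BJ)/def2-TZVP, 9.1 kcal/mol at ωB97X-D/def2-TZVP and 9.4 kcal/mol at ωB97M-V/def2-TZVP. Each of the other levels can also be set against the level that produced the geometries. For the first of these, in electronic energy in the gas phase, the change from B3LYP-D3(BJ)/def2-SVP to PBE0-D3(BJ)/def2-TZVP//B3LYP-D3(BJ)/def2-SVP raises the barrier, counted from the reactant at its lowest located minimum, by 1.7 kcal/mol. The next comparison runs the same way: in electronic energy in the gas phase, the change from B3LYP-D3(BJ)/def2-SVP to ωB97X-D/def2-TZVP//B3LYP-D3(BJ)/def2-SVP raises the barrier, counted from the reactant at its lowest located minimum, by 2.2 kcal/mol. The third reads in the same form: in electronic energy in the gas phase, the change from B3LYP-D3(BJ)/def2-SVP to M06-2X/6-31G(d)//B3LYP-D3(BJ)/def2-SVP raises the barrier, counted from the reactant at its lowest located minimum, by 5.8 kcal/mol.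

The surroundings come last, and the reference is again the level of the geometries. In a first solvent, treated with two continuum models, going from the gas phase to a conductor-like polarizable continuum model of toluene at B3LYP-D3(BJ)/def2-SVP, in electronic energy, lowers the barrier, counted from the reactant at its lowest located minimum, by 1.4 kcal/mol, and going from the gas phase to the SMD (solvation model based on density) continuum model of toluene at B3LYP-D3(BJ)/def2-SVP, in electronic energy, lowers the barrier, counted from the reactant at its lowest located minimum, by 1.1 kcal/mol. In a second solvent, again with two models, going from the gas phase to a conductor-like polarizable continuum model of acetonitrile at B3LYP-D3(BJ)/def2-SVP, in electronic energy, lowers the barrier, counted from the reactant at its lowest located minimum, by 2.5 kcal/mol, and going from the gas phase to the SMD (solvation model based on density) continuum model of acetonitrile at B3LYP-D3(BJ)/def2-SVP, in electronic energy, lowers the barrier, counted from the reactant at its lowest located minimum, by 2.4 kcal/mol.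

Where does the step lead? The opening of the ring has a -31.8 kcal/mol reaction energy in electronic energy between the minima at the two ends of the path at B3LYP-D3(BJ)/def2-SVP in the gas phase. The same step shows a -27.5 kcal/mol reaction energy in electronic energy between the minima at the two ends of the path at ωB97M-V/def2-TZVP//B3LYP-D3(BJ)/def2-SVP in the gas phase.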